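Which bonds have to be made and broken in `COC(OC)/[C:3]([CH:8]=[CH2:5])=[CH:6]/[CH:7]=[C:9]=O>>COC(OC)[C:3]1=[CH:8][CH2:5][C:9](=O)[CH:7]=[CH:6]1`, and what barrier does the calculation give for that step?

As drawn, from left to right, this step is a six-electron ring closure of a dienylketene to a cyclohexa-2,4-dienone.

Let us take it bond by bond. One new sigma bond has to be made, C9-C5, and no bond is broken outright; the rest of the change is a shift of double bonds. C9 is the ketene carbon, joined to the oxygen and doubly bonded to C7. C5 is the methylene end of the vinyl group on C3. C3 also bears the dimethoxymethyl group, whose acetal carbon carries two methoxy groups, while C6, C7 and C8 each bear one hydrogen. C9-C7, C8-C5 and C6-C3 each drop to a single bond. C3-C8 and C7-C6 each rise to a double bond. The product has a new six-membered carbon ring, made up of C3, C8, C5, C9, C7 and C6, in which C9 is now a ketone carbon and C5 a methylene group between C8 and C9.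

Barriers from the reactant at its lowest located minimum, in electronic energy, in the gas phase, on geometries optimised at B3LYP-D3(BJ)/def2-SVP. At B3LYP-D3(BJ)/def2-SVP this step's barrier is 10.9 kcal/mol, at B3LYP-D3(BJ)/def2-TZVP 11.8 kcal/mol: a move by +0.9 kcal/mol. In its class, 115 steps computed alike, the same change comes to +1.3 kcal/mol in the median and to between +0.9 kcal/mol and +1.8 kcal/mol in eight of ten: this step lies at the lower edge of that span. What carries over to a next step computed alike is the barrier at B3LYP-D3(BJ)/def2-SVP plus the class's median, with an allowance of 0.5 kcal/mol, as an estimate of the barrier at B3LYP-D3(BJ)/def2-TZVP: the sum lay that near in eight of ten or more of the steps counted. With nothing added this step's barriers at B3LYP-D3(BJ)/def2-SVP and at B3LYP-D3(BJ)/def2-TZVP lie 0.9 kcal/mol apart; adding the median gives 12.2 kcal/mol and leaves 0.4 kcal/mol: within the allowance. The 115 steps counted include this step.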